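`CC(C)(C)[S@:8](=[O:6])[S:1][CH2:5]c1cc(F)cc(F)c1>>CC(C)(C)[S:8][OH:6].Fc1cc(F)cc([CH:5]=[S:1])c1`

`CC(C)(C)[S@@:8](=[O:6])[S:1][CH2:5]c1ccc(F)cc1>>CC(C)(C)[S:8][OH:6].Fc1ccc([CH:5]=[S:1])cc1`

One class holds both reactions shown: taken from left to right as drawn, either one is a syn elimination of a thiosulfinate over five centres, giving a thiocarbonyl compound and a sulfenic acid.

The 3,5-difluorophenyl member and the 4-fluorophenyl member share the same core on the left-hand side: a tert-butyl group and O6 on S8, S1 joined to S8, C5 joined to S1, and H5 on C5. Each left-hand side is one molecule, and each right-hand side is two: a thiocarbonyl compound and a sulfenic acid, the same acid `CC(C)(C)[S:8][OH:6]` for both members. H5-O6 forms, while H5-C5 and S1-S8 break. C5-S1 rises to a double bond, and S8-O6 drops to a single bond. The one group that is changed is the fluorinated ring on C5. In the 3,5-difluorophenyl member, that ring carries two fluorine atoms, each two ring bonds away from the ring carbon joined to C5. In the 4-fluorophenyl member, it carries one fluorine atom, straight across the ring from that carbon. On the left-hand side, the ring sits directly on C5, an atom whose bonds change, and S1 is one atom further along. On the right-hand side, the ring is still on C5, now in the thiocarbonyl compound, and the sulfenic acid holds no part of it. The fluorine atoms sit further off, out on the ring.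

What is compared throughout is the reaction energy at B3LYP-D3(BJ)/def2-SVP in the gas phase; reactants and products keep the structures optimised at B3LYP-D3(BJ)/def2-SVP, where their harmonic frequencies are computed as well; right-hand side less left-hand side, taken between the separate, relaxed molecules of the two sides: that is either member's reaction energy; lower means further towards the negative; at 1.0 kcal/mol or less apart, two reaction energies are too close to call; the zero-point-corrected energy of a molecule is its electronic energy together with what its harmonic vibrations hold at absolute zero.

Taken in electronic energy, the reaction energy is 15.4 kcal/mol in the 3,5-difluorophenyl member's case and 13.4 kcal/mol in the 4-fluorophenyl member's; the two differ by 2.0 kcal/mol, with the 4-fluorophenyl member the lower.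

The reaction energies in the zero-point-corrected energy are 13.6 kcal/mol (the 3,5-difluorophenyl member) and 11.7 kcal/mol (the 4-fluorophenyl member): a difference of 1.9 kcal/mol, and the 4-fluorophenyl member lies lower.

The difference, the 4-fluorophenyl member's reaction energy less the 3,5-difluorophenyl member's, is itself a reaction energy: that of a formal exchange, the 4-fluorophenyl member's reaction run forwards and the 3,5-difluorophenyl member's run backwards.

From electronic energy to the zero-point-corrected energy, -1.8 kcal/mol is the shift of the 3,5-difluorophenyl member's reaction energy and -1.7 kcal/mol that of the 4-fluorophenyl member's; the difference between the two changes by 0.1 kcal/mol, from -2.0 kcal/mol to -1.9 kcal/mol.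

For 82 counted pairs from 64 reactions of the class, a reaction energy shifts by 2.6 kcal/mol in the median, a difference by 0.1 kcal/mol (sizes only); eight in ten differences change by 0.3 kcal/mol at most; ranking is possible in electronic energy for 65 pairs: in the zero-point-corrected energy the ranking comes out the same in 63, opposite in none, too close to call in 2; this pair is one of the pairs counted for the class.

If a further pair from the class is to be judged, the difference in the zero-point-corrected energy can be put equal to the one in electronic energy, a rule that is off by 0.3 kcal/mol or less eight times out of ten; the lower member stays the lower in 63 of 65 pairs that can be ranked; one reaction energy alone shifts by 2.6 kcal/mol in the median, at least double the 0.1 kcal/mol of a difference; whether the harmonic treatment is right in itself, these counts do not say.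

Carried over unchanged, this pair's difference would be off by 0.1 kcal/mol, within the 0.3 kcal/mol allowed; the ranking is the same both times: the 4-fluorophenyl member lies lower in electronic energy and in the zero-point-corrected energy.

How often such an estimate holds was counted on some computed cases of the class; for further cases it may hold less often.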